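Before trusting any barrier I want to know what the molecule has to do. The reactant `CC(C)(C)[C@H:8]1[CH:5]=[CH:3][CH2:4][O:9][C:6]1=O` is a six-membered lactone. C8 carries the tert-butyl group and is bonded to the carbonyl carbon C6 on one side and to the alkene carbon C5 on the other. C5 is double-bonded to C3, C3 is joined to the methylene carbon C4, and C4 hangs on the ring oxygen O9, which returns to C6.

The products are `CC(C)(C)/[CH:8]=[CH:5]\[CH:3]=[CH2:4]` and `O=[C:6]=[O:9]`. What has to change to get there? C8-C6 breaks and C4-O9 breaks, and with these the ring is cut into two molecules. C8-C5 rises to a double bond, C3-C4 rises to a double bond, O9-C6 rises to a double bond, and C5-C3 drops to a single bond. The tert-butyl group stays on C8 and ends at one terminus of the new diene; the carbonyl oxygen stays on C6 and leaves with it.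

So much is drawing. How high is the saddle point for this step, and from where is the height counted? A convention is needed: what follows is electronic energy at B3LYP-D3(BJ)/def2-SVP in the gas phase wherever nothing else is named, with each barrier counted from the reactant at its lowest located minimum. The geometry's own level yields a 49.9 kcal/mol barrier in electronic energy above the reactant at its lowest located minimum at B3LYP-D3(BJ)/def2-SVP in the gas phase. What lies on the far side? For the diene and carbon dioxide the calculation finds a reaction energy of 4.5 kcal/mol in electronic energy between the separate, relaxed molecules of the two sides at B3LYP-D3(BJ)/def2-SVP in the gas phase.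

One level is one opinion. What do other levels say as single points on these same optimised structures? Taking the second level by name, the step shows a 55.9 kcal/mol barrier in electronic energy above the reactant at its lowest located minimum at M06-2X/6-311+G(d,p)//B3LYP-D3(BJ)/def2-SVP in the gas phase. As for the difference, set against B3LYP-D3(BJ)/def2-SVP, M06-2X/6-311+G(d,p)//B3LYP-D3(BJ)/def2-SVP raises the barrier, counted from the reactant at its lowest located minimum, by 6.0 kcal/mol, both in electronic energy in the gas phase. The products then come out with a reaction energy of 4.9 kcal/mol in electronic energy between the separate, relaxed molecules of the two sides at M06-2X/6-311+G(d,p)//B3LYP-D3(BJ)/def2-SVP in the gas phase.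

And the third level? Here the step has a 53.3 kcal/mol barrier in electronic energy above the reactant at its lowest located minimum at ωB97X-D/6-311+G(d,p)//B3LYP-D3(BJ)/def2-SVP in the gas phase. Its products stand at a reaction energy of 2.3 kcal/mol in electronic energy between the separate, relaxed molecules of the two sides at ωB97X-D/6-311+G(d,p)//B3LYP-D3(BJ)/def2-SVP in the gas phase. How does that barrier stand against the first one? In the comparison, set against B3LYP-D3(BJ)/def2-SVP, ωB97X-D/6-311+G(d,p)//B3LYP-D3(BJ)/def2-SVP raises the barrier, counted from the reactant at its lowest located minimum, by 3.3 kcal/mol, both in electronic energy in the gas phase.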